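What do I look at in this step, and what can I carry over to a further step of its kind?

Take the groups on and next to the reacting atoms, starting from the reaction as drawn: `C1CC1[N+:4](=[CH2:2])[O-:8].Fc1cc(F)cc([C:3]#[N:5])c1>>Fc1cc(F)cc([C:3]2=[N:5][CH2:2][N:4](C3CC3)[O:8]2)c1`. As drawn, from left to right, this step is a 1,3-dipolar cycloaddition of a nitrone to a nitrile.

On the left stand two molecules. The nitrone `[CH2:2]=[N+:4]([O-:8])C1CC1` is a chain of three atoms: C2, N4 and O8. C2 is a methylene end with two hydrogens and nothing else on it, joined to N4 by a double bond. N4 carries the formal positive charge and a cyclopropyl group, bonded to it through a ring carbon. O8 is joined to N4 by a single bond and carries the formal negative charge. The nitrile `[N:5]#[C:3]c1cc(F)cc(F)c1` has its cyano group, C3 triple-bonded to N5, on a benzene ring with fluorine atoms in both positions meta to that group. N5 has no other neighbour, and C3 has one, the ring carbon.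

On the right stands one molecule, `Fc1cc(F)cc([C:3]2=[N:5][CH2:2][N:4](C3CC3)[O:8]2)c1`. Two bonds are new: C2-N5 forms between the methylene end and the nitrile nitrogen, and O8-C3 forms between the oxygen and the nitrile carbon. The ring of the product that they close has five members: two carbons, two nitrogens and one oxygen. C2-N4 drops to a single bond, and N5-C3, triple on the left, is a double bond on the right. N4 and O8 carry no formal charge in the product. As drawn, no pair of atoms comes apart.

Only the level of the energy changes: the geometries are those of B3LYP-D3(BJ)/def2-SVP; the energies are electronic, in the gas phase; by reaction energy is meant the difference between the separate, relaxed molecules of the two sides. For this step the calculation gives a reaction energy of -29.5 kcal/mol at M06-2X/def2-TZVP and of -31.5 kcal/mol at ωB97M-V/def2-TZVP; that is a shift of -2.0 kcal/mol. Within the class, over 67 counted steps, shifts run from -2.5 kcal/mol to -1.3 kcal/mol in eight cases of ten, with a median of -1.9 kcal/mol; this step is among those counted and lies inside that span. For a further step in this class, take 1.9 kcal/mol off its reaction energy at M06-2X/def2-TZVP to estimate the one at ωB97M-V/def2-TZVP, with a margin of 0.6 kcal/mol, that span's farthest reach from its median; it is the shift's spread that the margin measures: how near either level comes to the true value is another matter. Applied to this step, the rule turns -29.5 kcal/mol into -31.4 kcal/mol (less 1.9 kcal/mol); at ωB97M-V/def2-TZVP the calculation gives -31.5 kcal/mol, a gap of 0.1 kcal/mol, inside the margin.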